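Which number do people mean when they quote "the barrier" for this step?

Let's begin with the bonds in the reaction as drawn, `COC(=O)[C:4]1=[C:1](OC(C)=O)[C@H:8]2CC[C@@H:3]1[C:2]2=[O:9]>>COC(=O)[C:4]1=[CH:3]CC[CH:8]=[C:1]1OC(C)=O.[C-:2]#[O+:9]`: C8-C2 breaks and C3-C2 breaks, and the drawing shows no new sigma bond. In the reactant, C2 bridges C8 and C3 and carries O9. C2 and O9 leave together as `[C-]#[O+]`. The ring left behind has six atoms. In that ring C1-C4 drops to a single bond, C8-C1 rises to a double bond, and C4-C3 rises to a double bond, while outside it C2-O9 rises to a triple bond.

As drawn, from left to right, this step is a cheletropic loss of carbon monoxide from a cyclic ketone to a diene.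

So there is one saddle point between these structures. How high is it, and how many different numbers can rightly be called its height? What happens to the number when the kind of energy changes, and what happens when the level changes?

To answer, we need a convention: unless the sentence names something else, read every energy as electronic energy at ωB97M-V/def2-TZVP on geometries from B3LYP-D3(BJ)/def2-SVP in the gas phase and every barrier as measured from the reactant at its lowest located minimum. On that footing the saddle point stands at a 37.1 kcal/mol barrier at ωB97M-V/def2-TZVP//B3LYP-D3(BJ)/def2-SVP in the gas phase, in electronic energy, above the reactant at its lowest located minimum.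

Now take the kinds of energy one at a time, starting from that bare electronic value. Including the vibrational zero point gives a 34.5 kcal/mol barrier at ωB97M-V/def2-TZVP//B3LYP-D3(BJ)/def2-SVP in the gas phase, in electronic energy with zero-point energy, above the reactant at its lowest located minimum. The next kind is enthalpy, where the calculation has a 34.9 kcal/mol barrier at ωB97M-V/def2-TZVP//B3LYP-D3(BJ)/def2-SVP in the gas phase, in enthalpy, above the reactant at its lowest located minimum. Free energy comes next, and in its plain harmonic form it gives a 33.8 kcal/mol barrier at ωB97M-V/def2-TZVP//B3LYP-D3(BJ)/def2-SVP in the gas phase, in free energy (harmonic, 1 atm), above the reactant at its lowest located minimum.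

There is also a second way to treat the soft vibrations. The treatment of low modes after Grimme gives each vibration an entropy between that of a harmonic oscillator and that of a free rotor, nearer the rotor the softer the vibration, while zero-point energy and enthalpy stay harmonic. With that treatment the same saddle point has a 34.0 kcal/mol barrier at ωB97M-V/def2-TZVP//B3LYP-D3(BJ)/def2-SVP in the gas phase, in free energy (low modes after Grimme, 1 atm), above the reactant at its lowest located minimum.

The standard state is the last setting of this kind. The harmonic treatment then gives a 33.8 kcal/mol barrier at ωB97M-V/def2-TZVP//B3LYP-D3(BJ)/def2-SVP in the gas phase, in free energy (harmonic, 1 M), above the reactant at its lowest located minimum. The treatment of low modes gives a 34.0 kcal/mol barrier at ωB97M-V/def2-TZVP//B3LYP-D3(BJ)/def2-SVP in the gas phase, in free energy (low modes after Grimme, 1 M), above the reactant at its lowest located minimum.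

Now hold the geometries fixed and vary the method instead: the barrier in electronic energy above the reactant at its lowest located minimum in the gas phase, always with the saddle point and the minima on both sides as optimised at B3LYP-D3(BJ)/def2-SVP, comes to 33.9 kcal/mol at B3LYP-D3(BJ)/def2-SVP, 40.9 kcal/mol at PBE0-D3(BJ)/def2-SVP, 38.7 kcal/mol at PBE0-D3(BJ)/def2-TZVP and 37.1 kcal/mol at ωB97M-V/def2-TZVP. You can also read two of these as shifts away from the level that produced the geometries. Going from B3LYP-D3(BJ)/def2-SVP to PBE0-D3(BJ)/def2-SVP//B3LYP-D3(BJ)/def2-SVP, in electronic energy in the gas phase, raises the barrier, counted from the reactant at its lowest located minimum, by 7.0 kcal/mol. Going from B3LYP-D3(BJ)/def2-SVP to PBE0-D3(BJ)/def2-TZVP//B3LYP-D3(BJ)/def2-SVP, in electronic energy in the gas phase, raises the barrier, counted from the reactant at its lowest located minimum, by 4.8 kcal/mol.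

Finally, consider where the path leads, which is the diene `COC(=O)C1=CCCC=C1OC(C)=O` and the departing gas. The step has a reaction energy of 4.9 kcal/mol at ωB97M-V/def2-TZVP//B3LYP-D3(BJ)/def2-SVP in the gas phase, in electronic energy, between the minima at the two ends of the path. The same step has a reaction energy of 7.0 kcal/mol at B3LYP-D3(BJ)/def2-SVP in the gas phase, in electronic energy, between the minima at the two ends of the path.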